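`COC(OC)[C-:4]([CH:5]=[CH2:2])[N+:6](C)=[CH2:7]>>COC(OC)[C:4]1=[CH:5][CH2:2][CH2:7][N:6]1C`

`C[N+:6]([C-:4](c1ccccc1F)[CH:5]=[CH2:2])=[CH2:7]>>C[N:6]1[C:4](c2ccccc2F)=[CH:5][CH2:2][CH2:7]1`

One class holds both reactions shown: taken from left to right as drawn, either one is a 1,5-electrocyclisation of a C-vinyl azomethine ylide.

Common to both reactions is a chain of five atoms, C2, C5, C4, N6 and C7, which is open on the left-hand side and closed into a ring on the right-hand side. On the left-hand side of each reaction stands an open-chain azomethine ylide: C4 carries the formal negative charge and N6 the formal positive charge, with a C5-C2 double bond at one end of the chain and an N6-C7 double bond at the other. On the right-hand side stands a five-membered ring with no formal charges, running N6, C4, C5, C2, C7. The right-hand side has a bond that the left-hand side lacks, C7-C2, which links the two ends of the chain. C4-C5 rises to a double bond. C5-C2 drops to a single bond, and N6-C7 drops to a single bond. The one group that is changed stands on C4: the dimethoxymethyl member carries there a carbon bearing two methoxy groups, the 2-fluorophenyl member a benzene ring with fluorine on the ring carbon next to the point of attachment. On both sides, this group sits directly on an atom whose bonds change. C2 and C7, the atoms of the new bond, are removed from C4 by C5 and N6 respectively.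

The reaction energies compared are electronic ones, from the single level B3LYP-D3(BJ)/def2-SVP; two reaction energies within 1.0 kcal/mol of each other are too close to call; otherwise the more negative one is named as the lower; a reaction energy is, for both members, the difference between the reactant and the product, each at its lowest located minimum, left-hand side subtracted from right-hand side; the structures of reactants and products were optimised once, in the gas phase, and both media use them.

In the gas phase the reaction energy of the dimethoxymethyl member is -38.7 kcal/mol and that of the 2-fluorophenyl member -36.6 kcal/mol: the dimethoxymethyl member is lower in reaction energy by 2.1 kcal/mol.

The dimethoxymethyl member's reaction energy in a conductor-like polarizable continuum model of toluene amounts to -38.2 kcal/mol, the 2-fluorophenyl member's to -36.1 kcal/mol; the two differ by 2.1 kcal/mol, with the dimethoxymethyl member the lower.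

On paper, the 2-fluorophenyl member's reaction forwards and the dimethoxymethyl member's backwards add up to an exchange, whose energy is the 2-fluorophenyl member's reaction energy less the dimethoxymethyl member's.

Putting the conductor-like model of toluene in place of the gas phase shifts the dimethoxymethyl member's reaction energy by +0.5 kcal/mol and the 2-fluorophenyl member's by +0.5 kcal/mol; the difference is +2.1 kcal/mol both times: unchanged to the tenth.

For 122 pairs from 78 reactions of the class, this change of medium shifts a reaction energy by 0.9 kcal/mol and the difference within a pair by 0.4 kcal/mol, median sizes; in eight pairs out of ten the difference changes by at most 0.7 kcal/mol; a lower member can be named in the gas phase in 107 pairs: in the conductor-like model of toluene the same member is lower in 100, the other in none, and the call is too close in 7; this pair is part of that count.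

If the pair is a new one of this class, carry the difference in the gas phase over unchanged; eight times out of ten the difference in the conductor-like model of toluene lies within 0.7 kcal/mol of that; the ranking is kept in 100 of 107 ranked pairs; the 0.4 kcal/mol of a difference compares with 0.9 kcal/mol for a reaction energy on its own: at least double; agreement between the two settings is counted; the accuracy of the continuum model is a separate matter.

The rule holds exactly here: the difference is the same to the tenth at both settings; the dimethoxymethyl member stays the lower member, in the gas phase and in the conductor-like model of toluene.

How often such an estimate holds was counted on some computed cases of the class; for further cases it may hold less often.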